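`[CH2:1]=[N+:2]=[N-:4].CC(=O)[C:8]1=[CH:7]C(=O)C=CC1=O`

Two bonds have to be made here, C1-C8 and N4-C7, and as drawn nothing has to be broken outright. The three-atom partner is `[CH2:1]=[N+:2]=[N-:4]`, with a methylene end at C1 and a terminal nitrogen at N4. The other partner is `CC(=O)[C:8]1=[CH:7]C(=O)C=CC1=O`, a six-membered ring that carries two ring carbonyl groups and, on C8, an acetyl group. C8 is double-bonded to C7, which bears a hydrogen. When C1-C8 forms and N4-C7 forms, C8-C7 drops to a single bond and C1-N2 drops to a single bond. The result is `CC(=O)[C@:8]12C(=O)C=CC(=O)[C@H:7]1[N:4]=[N:2][CH2:1]2`, in which a new five-membered ring shares the C8 and C7 edge with the old six-membered one. At the saddle point the reacting atoms C1, N2, N4, C7 and C8 form a ring of five atoms, and a carbonyl group conjugated with the reacting C8-C7 double bond is s-cis to that bond.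

The saddle point and the minima on both sides were optimised at B3LYP-D3(BJ)/def2-SVP in the gas phase. Each further level is a single point on those geometries.

What I want to know as somebody who reads such numbers in papers is this. How high is the barrier at the level of the geometries? What do the other levels give for it? How far does each differ from the starting level?

A word on bookkeeping comes before any energy: barriers are counted from the separated molecules; unless something else is named they are given in electronic energy, in the gas phase, at B3LYP-D3(BJ)/def2-SVP.

Now the barriers: on the geometries optimised at B3LYP-D3(BJ)/def2-SVP, the saddle point's and those of the minima on both sides, the barrier in electronic energy above the separated molecules in the gas phase comes to 4.0 kcal/mol at B3LYP-D3(BJ)/def2-SVP, 12.7 kcal/mol at B3LYP/def2-SVP and 4.6 kcal/mol at M06-2X/6-31G(d).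

The reaction energies come next. With the geometries' own level the calculation finds a -26.0 kcal/mol reaction energy in electronic energy between the separate, relaxed molecules of the two sides at B3LYP-D3(BJ)/def2-SVP in the gas phase. Leaving the dispersion term out gives a -18.0 kcal/mol reaction energy in electronic energy between the separate, relaxed molecules of the two sides at B3LYP/def2-SVP//B3LYP-D3(BJ)/def2-SVP in the gas phase. The third level yields a -34.6 kcal/mol reaction energy in electronic energy between the separate, relaxed molecules of the two sides at M06-2X/6-31G(d)//B3LYP-D3(BJ)/def2-SVP in the gas phase.

Then the shifts in the barrier. For the dispersion term, at B3LYP-D3(BJ)/def2-SVP, in electronic energy, the D3(BJ) dispersion term lowers the barrier, counted from the separated molecules, by 8.6 kcal/mol. For the third level, going from B3LYP-D3(BJ)/def2-SVP to M06-2X/6-31G(d)//B3LYP-D3(BJ)/def2-SVP, in electronic energy in the gas phase, moves the barrier, counted from the separated molecules, by 0.5 kcal/mol, which counts as about the same.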